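The ring of atoms in which the bonds change holds four atoms at the saddle point of this step: `C[CH:9]1[CH2:8][NH:1][CH:6]1N>>C/[CH:9]=[CH:6]/N.[NH:1]=[CH2:8]`. The steps of one class all share one pattern of changing bonds between the same elements; in this step a carbon-carbon bond breaks, a carbon-nitrogen bond breaks, a carbon-carbon single bond becomes a double bond and a carbon-nitrogen single bond becomes a double bond; the members are steps that start from one molecule, taken from two public data sets and computed anew. For the class it counts which bonds change and which of them share an atom, nothing else in the molecule; no member has more than 9 non-hydrogen atoms. The reactant `C[CH:9]1[CH2:8][NH:1][CH:6]1N` is an azetidine, a saturated ring of four members that runs from N1 to C8, from C8 to C9, from C9 to C6 and from C6 back to N1. N1 is an amine nitrogen and bears one hydrogen. C8 is a methylene carbon between N1 and C9. C9 bears one hydrogen and a methyl group. C6 bears one hydrogen and an amino group, and it has two nitrogen neighbours: N1 in the ring and the amino nitrogen outside it. In this step the C9-C8 bond breaks and the C6-N1 bond breaks. These two bonds stand opposite each other in the ring and share no atom. One molecule gives two. In the enamine `C/[CH:9]=[CH:6]/N`, C6-C9 has risen to a double bond, with the amino group on C6 and the methyl group on C9 drawn trans across it. In the imine `[CH2:8]=[NH:1]`, C8-N1 has risen to a double bond, with a methylene end at C8 and one hydrogen on N1. The two barriers told here count from the minimum at the reactant end of the path; in this class one molecule passes through the saddle point; all at B3LYP-D3(BJ)/def2-SVP, geometries and harmonic frequencies too, as an ideal gas at 298.15 K and 1 atm. A Gibbs free energy of activation adds to the electronic barrier the changes in zero-point energy, thermal enthalpy and, times minus the temperature, entropy. A correction of -4.5 kcal/mol leads from this step's barrier of 67.5 kcal/mol in electronic energy to 63.0 kcal/mol in free energy. By itself the entropy term is -1.2 kcal/mol: on one molecule's way to the saddle point, translation and nearly all rotation stay as they were. 77 steps counted for the class: a median correction of -3.5 kcal/mol, four in five between -4.7 kcal/mol and -2.2 kcal/mol; this step's correction lies inside that range. Taking 3.5 kcal/mol off the electronic barrier of each of these steps gave the one in free energy to within 1.3 kcal/mol in at least four cases in five: the margin to keep. Tried on this step: 67.5 kcal/mol with 3.5 kcal/mol taken off comes to 64.0 kcal/mol; the calculation gives 63.0 kcal/mol: 1.0 kcal/mol off, inside the margin.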